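`CC(=O)[C:1]#[N+:3][O-:9].C[C:4]1=[CH:5]CCC1=O`

The ring in which the bonds change has five atoms: C1, N3 and O9 of the nitrile oxide `CC(=O)[C:1]#[N+:3][O-:9]`, and C4 and C5 of the enone `C[C:4]1=[CH:5]CCC1=O`. In the nitrile oxide, C1 is triply bonded to N3, which carries a formal positive charge, and O9, singly bonded to N3, carries a formal negative charge. C1 bears one substituent, an acetyl group, attached through its carbonyl carbon. The second molecule is a methylcyclopentenone. Its carbocycle has five members: a ketone carbonyl carbon, two methylene carbons and the two carbons of the double bond. C4 is the alkene carbon beside the carbonyl carbon and bears the methyl group; C5 is the other alkene carbon, bears one hydrogen and is bonded to a methylene carbon. Two bonds form between the molecules: C1-C5 forms between the nitrile oxide carbon and the alkene carbon bearing hydrogen, and O9-C4 forms between the oxygen and the alkene carbon bearing methyl. In the same step, C1-N3 drops from a triple to a double bond, and C5-C4 drops to a single bond. The product `CC(=O)[C:1]1=[N:3][O:9][C@:4]2(C)C(=O)CC[C@H:5]12` is a fused bicycle. Its new ring, an isoxazoline, runs from C1 through N3, O9 and C4 to C5 and back to C1. This ring shares the bond between C4 and C5 with the carbocycle, which keeps its ketone and both methylene carbons. The acetyl group stays on C1, now a ring carbon doubly bonded to N3. The methyl group stays on C4, now a quaternary carbon bonded to O9, the methyl carbon, the ketone carbonyl carbon and C5. C5 keeps its hydrogen and its methylene neighbour. The product is drawn with a defined configuration at C4 and at C5.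

This reaction's class has a card, which rests on 31 reactions of our own computing; each is, as drawn, a 1,3-dipolar cycloaddition of a nitrile oxide to an alkene, and has a path that joins its two ends; all of them pair a nitrile oxide with a cyclic enone, come from parent structures in which the group on the nitrile oxide's carbon and the group on the double-bond carbon beside the carbonyl carbon of the cyclopentenone are varied, and have 13 to 17 non-hydrogen atoms in all. A barrier counts from the separated molecules; all energies are electronic, at ωB97M-V/def2-TZVP//B3LYP-D3(BJ)/def2-SVP in the gas phase. The card's median barrier is 11.9 kcal/mol, and eight of ten of its barriers lie between 7.8 kcal/mol and 14.8 kcal/mol. How far such an estimate carries, the members show: left out in turn and given the median of the others, they are missed by 2.2 kcal/mol on the mean; for 58% of them the estimate lies within two kcal/mol. For this reaction the estimate, the median of the other members, is 11.9 kcal/mol. Its calculated barrier is 10.3 kcal/mol. This barrier lies inside the span in which eight of ten of the card's barriers lie. The estimate is 1.6 kcal/mol too high; this miss is smaller than the card's mean error, 2.2 kcal/mol. At the saddle point, for C1-C5 the card's middle eight tenths run from 2.10 Å to 2.29 Å, the card's estimate is 2.20 Å, the calculated length 2.15 Å; for O9-C4 the card's middle eight tenths run from 2.11 Å to 2.58 Å, the card's estimate is 2.36 Å, the calculated length 2.61 Å. The saddle point is early, judged by how far the bond changes have come.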